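How high is the barrier in `CC(C)(C)[N+:7](=[CH2:2])[O-:5].CCO[C:6]#[CH:1]>>CCO[C:6]1=[CH:1][CH2:2][N:7](C(C)(C)C)[O:5]1`, and what does the transition state look like?

The forecaster's first thought on seeing these structures was that the ethoxy group on C6 should polarise the triple bond strongly. It reasoned that C1 should carry the largest donor coefficient and that C6 should be electron-poor.

Let us pause there and name what is on the page, because a good deal can be read from the drawing alone. The step drawn here, read from left to right, is a 1,3-dipolar cycloaddition of a nitrone to an alkyne. Partner A is `[CH2:2]=[N+:7]([O-:5])C(C)(C)C`, which bears C2, O5 and N7, and partner B is `[CH:1]#[C:6]OCC`, which bears C1 and C6. Partner A has a formal positive charge on N7 and a formal negative charge on O5, with a tert-butyl group on N7 and a double bond from N7 to C2. Partner B has the triple bond C1-C6, with an ethoxy group on C6 and a hydrogen on C1. Two bonds form, C2-C1 and O5-C6. C2-N7 drops to a single bond, and C1-C6 becomes a double bond. The product holds a ring of five atoms: C1, C2, N7, O5 and C6.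

Now back to the reasoning made from those structures alone. The forecaster judged C2 to be the electrophilic end of the dipole and O5 to be its nucleophilic end. The forecaster reasoned that this electronic matching would make the two new bonds develop unevenly. The forecaster expected C2-C1 to be the shorter of the two at the transition state and O5-C6 the longer. The forecaster reasoned that a strongly exothermic reaction should pass through an early transition state with both forming bonds still long. The forecaster assumed that the linear alkyne would need little distortion. It expected the same of the planar nitrone. The forecaster concluded that this cost and the donor-acceptor match should keep the barrier down. The forecaster guessed a value for the barrier and for each length.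

Now we can go through the calculation patiently, one thing at a time. Begin with the geometry of the saddle point, where the two new contacts can be read straight off. The optimised structure has C2-C1 at 2.15 Å at the transition state. The forecast of 2.15 Å for C2-C1 was exactly right, which counts as a hit. The finished ring has C2-C1 at 1.50 Å at the product end of the path.

Now the other contact: the saddle point shows O5-C6 at 2.28 Å at the transition state. The forecast of 2.45 Å for O5-C6 was 0.17 Å too long. In the finished ring the same pair of atoms sits at O5-C6 at 1.36 Å at the product end of the path.

Bond orders give a second view of the same point. For these numbers, by bond order is meant the Wiberg bond order in the IAO basis, by charge the IAO charge, at B3LYP-D3(BJ)/def2-SVP. The two new contacts show a bond order of 0.35 for C2-C1 at the transition state and a bond order of 0.24 for O5-C6. Among the bonds present in the reactants, the saddle point has a bond order of 1.42 for C2-N7, a bond order of 2.38 for C1-C6 and a bond order of 1.20 for N7-O5.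

How far have the new bonds come? C2-C1 has covered 34% of the way to its product bond order, and O5-C6 has covered 23% of the way to its product bond order. The two forming bonds have made 29% of their change in bond order on average. The blind forecast that the transition state would be early holds: the saddle point is early. On the course of the path, the path runs in one stage.

The orbitals of the two partners come next. Partner A has the HOMO of partner A at -6.0 eV at B3LYP-D3(BJ)/def2-SVP and the LUMO of partner A at -0.6 eV at B3LYP-D3(BJ)/def2-SVP. Partner B has the HOMO of partner B at -6.5 eV at B3LYP-D3(BJ)/def2-SVP and the LUMO of partner B at 1.3 eV at B3LYP-D3(BJ)/def2-SVP. The gap from the HOMO of partner A to the LUMO of partner B at B3LYP-D3(BJ)/def2-SVP, 7.3 eV, is larger than the gap from the HOMO of partner B to the LUMO of partner A at B3LYP-D3(BJ)/def2-SVP, 6.0 eV.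

What remains is energy, and energy needs a convention. Before any such figure enters, unless the sentence names something else, read every energy as electronic energy with zero-point energy at ωB97M-V/def2-TZVP on geometries from B3LYP-D3(BJ)/def2-SVP in the gas phase and every barrier as measured from the separated molecules.

Reaching the saddle point costs each partner a change of shape. Partner A needs 10.8 kcal/mol of electronic energy to distort partner A into its transition-state shape at B3LYP-D3(BJ)/def2-SVP in the gas phase. Partner B needs 11.6 kcal/mol of electronic energy to distort partner B into its transition-state shape at B3LYP-D3(BJ)/def2-SVP in the gas phase. Set beside these costs comes an electronic interaction energy of -17.5 kcal/mol between the two distorted partners at the transition state at B3LYP-D3(BJ)/def2-SVP in the gas phase. At the end of the step stands a reaction energy of -55.4 kcal/mol in electronic energy with zero-point energy between the separate, relaxed molecules of the two sides at ωB97M-V/def2-TZVP//B3LYP-D3(BJ)/def2-SVP in the gas phase.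

A surrounding medium can be added to the model as well. At B3LYP-D3(BJ)/def2-SVP, in electronic energy, the SMD (solvation model based on density) continuum model of toluene in place of the gas phase raises the barrier, counted from the separated molecules, by 1.7 kcal/mol. At B3LYP-D3(BJ)/def2-SVP, in electronic energy, the SMD (solvation model based on density) continuum model of acetonitrile in place of the gas phase raises the barrier, counted from the separated molecules, by 3.3 kcal/mol.

Last comes the height of the climb, the number you asked about. The barrier in electronic energy with zero-point energy above the separated molecules in the gas phase, always with the saddle point and the minima on both sides as optimised at B3LYP-D3(BJ)/def2-SVP, comes to 6.1 kcal/mol at B3LYP-D3(BJ)/def2-SVP, 8.2 kcal/mol at M06-2X/6-31G(d), 5.3 kcal/mol at PBE0-D3(BJ)/def2-SVP, 9.7 kcal/mol at PBE0-D3(BJ)/def2-TZVP and 11.7 kcal/mol at ωB97M-V/def2-TZVP. The blind forecast of 13.0 kcal/mol for the barrier in electronic energy with zero-point energy above the separated molecules at ωB97M-V/def2-TZVP//B3LYP-D3(BJ)/def2-SVP in the gas phase was 1.3 kcal/mol too high, which counts as a hit.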